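`C[N:2](C/[C:5](N)=[CH:7]/O)[CH:9]=O`

Which bonds have to be made and broken among N2, C5, C7 and C9 can be read off the drawn reaction `C[N:2](C/[C:5](N)=[CH:7]/O)[CH:9]=O>>C[N:2]1C[C@@:5]1(N)[C@H:7](O)[CH:9]=O`. Sorted by what happens to the bonds, this step stands with steps that start from one molecule, from two public data sets, recomputed alike, in which likewise a carbon-carbon bond forms, a carbon-nitrogen bond forms, a carbon-nitrogen bond breaks and a carbon-carbon double bond becomes a single bond. The class takes in which changing bonds share an atom and leaves out all else in a structure; in size the members go up to 10 non-hydrogen atoms. The reactant is an open-chain tertiary formamide. Its nitrogen, N2, bears a methyl group, the formyl carbon C9 and a methylene group, and the methylene carbon is bonded to C5. C5 carries an amino group and is joined by a double bond to C7, and C7 carries a hydroxyl group and one hydrogen. Two bonds form and one breaks. N2-C9 breaks, which takes the formyl carbon C9 off the nitrogen, and C9-C7 forms, which places it on C7. N2-C5 forms, and C5-C7 drops to a single bond. At the saddle point N2, C5, C7 and C9 make up a ring of four atoms. The product is an aziridine, whose new ring of three atoms consists of N2, the methylene carbon and C5. C5 now bears the ring nitrogen, the ring methylene carbon, the amino group and C7, and C7 now bears the formyl group beside its hydroxyl group and hydrogen. C5 and C7 are stereocentres as drawn. The geometries come from B3LYP-D3(BJ)/def2-SVP; the barriers, electronic energies in the gas phase, count from the minimum at the reactant end of the path. The barrier of this step: 57.5 kcal/mol at B3LYP-D3(BJ)/def2-SVP; 57.7 kcal/mol at ωB97M-V/def2-TZVP; the move, +0.2 kcal/mol. The 182 steps of its class computed alike show -1.7 kcal/mol in the median for that change, eight of ten between -3.8 kcal/mol and +2.4 kcal/mol: this step lies inside that span. The class's median move, -1.7 kcal/mol, is smaller than the allowance, so it is the allowance that counts; what carries over to a next step computed alike is the barrier at B3LYP-D3(BJ)/def2-SVP plus the class's median, with an allowance of 4.1 kcal/mol, as an estimate of the barrier at ωB97M-V/def2-TZVP: it held in eight of ten or more of these steps. With nothing added this step's barriers at B3LYP-D3(BJ)/def2-SVP and at ωB97M-V/def2-TZVP lie 0.2 kcal/mol apart; once the median is added the distance is 1.9 kcal/mol (the sum: 55.8 kcal/mol): within the allowance; on this step the median added makes the miss larger, not smaller. This step belongs to the 182 steps counted.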